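Start with the groups on the reacting atoms, and read them off this drawing: `Fc1ccccc1-[c:7]1nc[cH:4][n:1][n:9]1.C1CC1[C:8]#[CH:3]>>Fc1ccccc1-[c:7]1nc[cH:4][c:8](C2CC2)[cH:3]1.[N:1]#[N:9]`. Here you have a triazine, a six-membered ring with three nitrogens, and an alkyne. What sits on C7? A fluorophenyl group, its fluorine ortho to the bond to C7. C4, across the ring from C7, carries a hydrogen, and its ring neighbours are N1 and a carbon bearing hydrogen. On the alkyne, C8 carries a cyclopropyl group and C3 a hydrogen. The step drawn here, read from left to right, is a Diels-Alder reaction of a triazine or pyridazine with an alkyne in which dinitrogen leaves in the same kinetic step. From the saddle point the path followed at this level leads down to the aromatic ring and dinitrogen; at the bicyclic adduct's geometry, far below the saddle point, it crosses a nearly flat shelf, falling only a little, without stopping at a minimum: on this path cycloaddition and loss of dinitrogen are one step. Which atoms meet? C3 meets C7, and the new bond C7-C3 forms; C8 meets C4, and the new bond C4-C8 forms. Which bonds go? C7-N9 breaks and N1-C4 breaks. That takes N1 and N9 out of the ring, and the pair, bonded to each other in the triazine, leaves as `N#N`. And the triple bond of the alkyne? C3-C8 is a triple bond in `[CH:3]#[C:8]C1CC1` and a ring bond in the product. What is new in `Fc1ccccc1-[c:7]1[cH:3][c:8](C2CC2)[cH:4]cn1`? A six-membered ring with a single nitrogen, the unlabelled one beside C7, and C3 as the ring atom between C7 and C8. Barriers from the separated molecules, in electronic energy, in the gas phase, on geometries optimised at B3LYP-D3(BJ)/def2-SVP. +2.7 kcal/mol: by so much this step's barrier moves from B3LYP-D3(BJ)/def2-SVP, 19.3 kcal/mol, to B3LYP-D3(BJ)/def2-TZVP, 22.0 kcal/mol. The moves of 296 steps computed alike in its class have the median +3.5 kcal/mol; the middle eight tenths reach from +2.7 kcal/mol to +5.0 kcal/mol: this step lies at the lower edge of that span. For a next step computed alike expect the barrier at B3LYP-D3(BJ)/def2-TZVP within 1.5 kcal/mol of its barrier at B3LYP-D3(BJ)/def2-SVP plus the class's median: for eight of ten or more of the counted steps the allowance was enough. With no median added, this step's two barriers, 19.3 kcal/mol and 22.0 kcal/mol, are 2.7 kcal/mol apart; the sum with the median is 22.8 kcal/mol, 0.8 kcal/mol the distance left: within the allowance. This step is itself among the 296 steps counted.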